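Bonds to make and bonds to give up, by their atom labels, from the drawing: `C=C[N:6]=[N+:5]=[N-:4].c1coc([C:9]#[CH:7])n1>>C=C[n:6]1[n:5][n:4][c:9](-c2ncco2)[cH:7]1`. The step drawn here, read from left to right, is a 1,3-dipolar cycloaddition of an azide to an alkyne.

N6-C7 and N4-C9 are the two bonds I have to make: N6 of the azide joins the alkyne end C7, and N4 joins the other alkyne carbon, C9. The drawing marks nothing as broken outright. N6-N5, N5-N4 and C7-C9 appear on both sides, but the two azide double bonds and the alkyne triple bond of the left side are written as ring bonds on the right. The azide is vinyl azide, a chain of three nitrogens, N6, N5 and N4, with a vinyl group on N6, a formal plus charge on N5 and a formal minus charge on N4. N4 carries no substituent. The alkyne is an ethynyl group on an oxazole: C7 carries a hydrogen, and C9 is bonded to the oxazole carbon between the ring oxygen and the ring nitrogen. The product is a triazole, a five-membered ring of N6, N5, N4, C9 and C7, drawn with no formal charges. Its vinyl group is on N6, its oxazole on C9 and its hydrogen on C7.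

Both levels are run on one set of geometries, from B3LYP-D3(BJ)/def2-SVP; all energies are electronic energies in the gas phase; a reaction energy is the difference between the separate, relaxed molecules of the two sides. From B3LYP-D3(BJ)/def2-SVP to B3LYP-D3(BJ)/def2-TZVP this step's reaction energy goes from -74.9 kcal/mol to -67.9 kcal/mol, a shift of +7.0 kcal/mol. For this class (427 counted steps), the shift has a median of +8.2 kcal/mol, eight of ten from +7.1 kcal/mol to +9.3 kcal/mol; this step, one of those counted, lies under that span. On a further step of the class, add 8.2 kcal/mol to its reaction energy at B3LYP-D3(BJ)/def2-SVP to estimate the one at B3LYP-D3(BJ)/def2-TZVP, allowing 1.1 kcal/mol, that span's farthest reach from its median; what the margin covers is the shift's spread among the counted steps, not the error of either level. On this step: -74.9 kcal/mol plus 8.2 kcal/mol gives -66.7 kcal/mol; the value computed at B3LYP-D3(BJ)/def2-TZVP is -67.9 kcal/mol; the difference, 1.2 kcal/mol, is outside the margin.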